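Student: Looking only at `C=[C:4]([CH:7]=O)[CH2:8][O:6]N>>C=[C:4]=[CH2:8].N[O:6][CH:7]=O`, how high would you put the barrier of this fragmentation, and what does its transition state look like?

Tutor: Let me start with somebody who had nothing but the structures. The forecaster pictured a formyl group that would slide from carbon to oxygen while the allene is expelled. That was its opening thought. Before I go on with it, read the drawing for yourself.

In the reactant `C=[C:4]([CH:7]=O)[CH2:8][O:6]N`, the atom C4 carries three things: a terminal methylene group through a double bond, the formyl carbon C7, and the methylene carbon C8. C8 is joined to O6, and O6 bears the amino group. On the product side stand `C=[C:4]=[CH2:8]` and `N[O:6][CH:7]=O`. To get there, C7-O6 forms, C4-C7 breaks and C8-O6 breaks. The reacting atoms C4, C7, O6 and C8 then close a ring of four atoms at the transition state.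

Now the rest of the forecast. The forecaster reasoned that three bond changes around such a small ring should be costly. It thought that the carbonyl group of C7 could take up electron density from O6 as the new bond grows, and that this would ease the shift. It reasoned also that the alkene unit at C4 should support the developing allene as the carbon-carbon bond stretches. Against that, the forecaster argued that only one bond is made while two are given up, so it expected these helps to soften the cost and not to remove it. For the geometry, the forecaster assumed that O6 would attack a carbonyl carbon still largely bound to C4, so the new bond should still be long at the saddle point. It expected the bond from C8 to O6 to be stretched well beyond its usual length, since the forecaster thought that the allene could appear only once this bond is largely gone. With one bond pictured as partly made and the other as partly undone to a like degree, the forecaster concluded that the transition state would lie in the middle of the path.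

So much for the forecast; now the geometry from the calculation. Take the bond that forms. The optimised saddle point has C7-O6 at 1.57 Å at the transition state, and the end of the path has C7-O6 at 1.34 Å at the product end of the path. The blind forecast of 1.95 Å for C7-O6 at the transition state was 0.38 Å too long.

Next, the bond between the methylene carbon and the oxygen. It starts with C8-O6 at 1.42 Å at the reactant end of the path, and the saddle point shows C8-O6 at 2.11 Å at the transition state. For this distance, the forecast of 1.95 Å for C8-O6 was 0.16 Å too short.

The third bond of the ring had no length attached to it by the forecaster, but you need it for a complete view. The structures show C4-C7 at 1.49 Å at the reactant end of the path and C4-C7 at 1.79 Å at the transition state.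

Lengths tell where the atoms are; how far each bond has changed is a separate question. A word on terms: by bond order is meant the Wiberg bond order in the IAO basis, by charge the IAO charge, at B3LYP-D3(BJ)/def2-SVP. For the three bonds in turn, C7-O6 has made 62% of its change in bond order at the transition state, C4-C7 has made 47% of its change in bond order, and C8-O6 has made 72% of its change in bond order. Over the ring as a whole, on average the three forming and breaking bonds stand at 60% of their change in bond order. The fourth side of the ring shows a C8-C4 bond order of 1.36. As to where on the path the saddle point lies, the blind forecast that the transition state would be central does not hold: this is a late transition state.

That leaves your question about the height. The convention comes in one sentence: what follows is electronic energy at ωB97M-V/def2-TZVP on geometries from B3LYP-D3(BJ)/def2-SVP in the gas phase wherever nothing else is named, with each barrier counted from the minimum at the reactant end of the path. Between its two ends the step has a 12.6 kcal/mol reaction energy in electronic energy between the minima at the two ends of the path at ωB97M-V/def2-TZVP//B3LYP-D3(BJ)/def2-SVP in the gas phase. The climb to the four-membered saddle point is a barrier in electronic energy above the minimum at the reactant end of the path at ωB97M-V/def2-TZVP//B3LYP-D3(BJ)/def2-SVP in the gas phase that comes to 72.2 kcal/mol. Here the blind forecast of 39.0 kcal/mol for the barrier in electronic energy above the minimum at the reactant end of the path at ωB97M-V/def2-TZVP//B3LYP-D3(BJ)/def2-SVP in the gas phase was 33.2 kcal/mol too low.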